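`COC(=O)[C:8]1=[C:9](C2CC2)[CH2:5][C:2](=O)[O:7][CH2:4]1`

A: The methyl ester group sits on C8 and a cyclopropyl group on C9, the two ends of the ring double bond. C2 carries the carbonyl oxygen and stands between the methylene C5 and the ring oxygen O7. The methylene C4 joins O7 to C8.

B: And the step as drawn?

A: Written out, it runs `COC(=O)[C:8]1=[C:9](C2CC2)[CH2:5][C:2](=O)[O:7][CH2:4]1>>COC(=O)[C:8]([C:9](C1CC1)=[CH2:5])=[CH2:4].O=[C:2]=[O:7]`.

B: Which bonds have to change?

A: C5-C2 breaks, and C4-O7 breaks. C5-C9 rises to a double bond. C8-C4 rises to a double bond. C9-C8 drops to a single bond. O7-C2 rises to a double bond, and carbon dioxide leaves.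

A: The step drawn here, read from left to right, is a retro-hetero-Diels-Alder loss of carbon dioxide from a 3,6-dihydro-2-pyranone to a diene.

B: How high is the climb to the saddle point? And does the number change with where the count starts, with the level, with the medium?

A: Take them in turn. What follows is electronic energy at ωB97M-V/def2-TZVP on geometries from B3LYP-D3(BJ)/def2-SVP in the gas phase wherever nothing else is named, with each barrier counted from the reactant at its lowest located minimum. The saddle point then stands at a 42.9 kcal/mol barrier in electronic energy above the reactant at its lowest located minimum at ωB97M-V/def2-TZVP//B3LYP-D3(BJ)/def2-SVP in the gas phase.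

B: The path has a minimum of its own at the reactant end. What does a count from there give?

A: That count comes to a 42.9 kcal/mol barrier in electronic energy above the minimum at the reactant end of the path at ωB97M-V/def2-TZVP//B3LYP-D3(BJ)/def2-SVP in the gas phase.

B: Now keep the geometries and swap the level. What does each one give?

A: The barrier in electronic energy above the reactant at its lowest located minimum in the gas phase, always with the saddle point and the minima on both sides as optimised at B3LYP-D3(BJ)/def2-SVP, comes to 37.9 kcal/mol at B3LYP-D3(BJ)/def2-SVP, 36.7 kcal/mol at B3LYP-D3(BJ)/6-31G(d), 44.1 kcal/mol at M06-2X/def2-TZVP, 43.4 kcal/mol at PBE0-D3(BJ)/def2-SVP and 42.9 kcal/mol at ωB97M-V/def2-TZVP.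

B: Measure them against the level of the geometry. What does the other basis set with the same functional do?

A: Set against B3LYP-D3(BJ)/def2-SVP, B3LYP-D3(BJ)/6-31G(d)//B3LYP-D3(BJ)/def2-SVP lowers the barrier, counted from the reactant at its lowest located minimum, by 1.2 kcal/mol, both in electronic energy in the gas phase.

B: And the two other functionals?

A: Set against B3LYP-D3(BJ)/def2-SVP, M06-2X/def2-TZVP//B3LYP-D3(BJ)/def2-SVP raises the barrier, counted from the reactant at its lowest located minimum, by 6.2 kcal/mol, both in electronic energy in the gas phase. For the remaining one, set against B3LYP-D3(BJ)/def2-SVP, PBE0-D3(BJ)/def2-SVP//B3LYP-D3(BJ)/def2-SVP raises the barrier, counted from the reactant at its lowest located minimum, by 5.5 kcal/mol, both in electronic energy in the gas phase.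

B: What happens once a continuum surrounds the molecule?

A: Going from the gas phase to a conductor-like polarizable continuum model of acetonitrile at B3LYP-D3(BJ)/def2-SVP, in electronic energy, lowers the barrier, counted from the reactant at its lowest located minimum, by 1.7 kcal/mol. With the other model of the same solvent, going from the gas phase to the SMD (solvation model based on density) continuum model of acetonitrile at B3LYP-D3(BJ)/def2-SVP, in electronic energy, moves the barrier, counted from the reactant at its lowest located minimum, by 0.8 kcal/mol, which counts as about the same.

B: And the second solvent?

A: Going from the gas phase to a conductor-like polarizable continuum model of toluene at B3LYP-D3(BJ)/def2-SVP, in electronic energy, moves the barrier, counted from the reactant at its lowest located minimum, by 0.9 kcal/mol, which counts as about the same. Changing the model once more, going from the gas phase to the SMD (solvation model based on density) continuum model of toluene at B3LYP-D3(BJ)/def2-SVP, in electronic energy, moves the barrier, counted from the reactant at its lowest located minimum, by 0.1 kcal/mol, which counts as about the same.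

B: Where does the step lead?

A: The step shows a reaction energy of 4.6 kcal/mol in electronic energy between the minima at the two ends of the path at B3LYP-D3(BJ)/def2-SVP in the gas phase.

B: And at the other level?

A: The path ends with a reaction energy of 3.9 kcal/mol in electronic energy between the minima at the two ends of the path at ωB97M-V/def2-TZVP//B3LYP-D3(BJ)/def2-SVP in the gas phase.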